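Look first at what sits on the reacting atoms in `CC(C)(C)[C:7]#[N+:4][CH2-:8].CC[C:5]#[CH:9]>>CC[C:5]1=[CH:9][CH2:8][N:4]=[C:7]1C(C)(C)C`. On the left, C7 bears a tert-butyl group, C8 bears two hydrogens and a formal negative charge, and N4, with a formal positive charge, stands between them. On the alkyne, C5 bears an ethyl group and C9 bears one hydrogen. As drawn, from left to right, this step is a 1,3-dipolar cycloaddition of a nitrile ylide to an alkyne. Which bonds must form? You need C7-C5 and C8-C9, one at each end of the alkyne. The product carries a five-membered ring with one nitrogen in it.

What would you expect from these structures alone? The forecaster pictured the ylide as a very reactive dipole. It expected the tert-butyl group on C7 to add a little resistance as C7 approaches C5. The ethyl group should hardly change the reactivity of the alkyne. The forecaster expected a large driving force, with two pi bonds of high-energy partners traded for two new sigma bonds.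

So how high is the climb? Unless the sentence names something else, read every energy as electronic energy at ωB97M-V/def2-TZVP on geometries from B3LYP-D3(BJ)/def2-SVP in the gas phase and every barrier as measured from the separated molecules. The calculation gives a barrier that comes to 8.4 kcal/mol above the separated molecules, in electronic energy at ωB97M-V/def2-TZVP//B3LYP-D3(BJ)/def2-SVP in the gas phase. The blind forecast of 8.0 kcal/mol for the barrier in electronic energy above the separated molecules at ωB97M-V/def2-TZVP//B3LYP-D3(BJ)/def2-SVP in the gas phase came out 0.4 kcal/mol too low, which counts as a hit.

From where do you count that climb? You can start at the separated molecules or at the complex that the two partners form. Start at the complex and you have a barrier that comes to 13.8 kcal/mol above the complex of the two partners, in electronic energy at ωB97M-V/def2-TZVP//B3LYP-D3(BJ)/def2-SVP in the gas phase. Now ask the same question at the level used for the geometries. Counted from the complex of the two partners the barrier in electronic energy at B3LYP-D3(BJ)/def2-SVP in the gas phase is 6.5 kcal/mol higher than counted from the separated molecules. Keep basis-set superposition in mind: with a double-zeta basis, partners that sit close use each other's basis functions, so the complex and the saddle point both come out a few kcal/mol too low relative to the separated molecules.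

Next, hold the structures fixed and change only the method. What does each one give? One set of structures, the saddle point and the minima on both sides as optimised at B3LYP-D3(BJ)/def2-SVP, gives a barrier in electronic energy above the separated molecules in the gas phase of 6.0 kcal/mol at B3LYP-D3(BJ)/def2-SVP, 8.4 kcal/mol at M06-2X/6-311+G(d,p), 9.3 kcal/mol at M06-2X/def2-TZVP, 6.2 kcal/mol at PBE0-D3(BJ)/def2-TZVP and 8.4 kcal/mol at ωB97M-V/def2-TZVP. How far does each move away from the level of the geometries? Take the first comparison: in electronic energy in the gas phase, the change from B3LYP-D3(BJ)/def2-SVP to M06-2X/6-311+G(d,p)//B3LYP-D3(BJ)/def2-SVP raises the barrier, counted from the separated molecules, by 2.4 kcal/mol. The second runs like this: in electronic energy in the gas phase, the change from B3LYP-D3(BJ)/def2-SVP to M06-2X/def2-TZVP//B3LYP-D3(BJ)/def2-SVP raises the barrier, counted from the separated molecules, by 3.3 kcal/mol. The third completes the set: in electronic energy in the gas phase, the change from B3LYP-D3(BJ)/def2-SVP to PBE0-D3(BJ)/def2-TZVP//B3LYP-D3(BJ)/def2-SVP moves the barrier, counted from the separated molecules, by 0.2 kcal/mol: the two values count as about the same.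

What does a solvent do to this barrier? At B3LYP-D3(BJ)/def2-SVP, in electronic energy, a conductor-like polarizable continuum model of acetonitrile in place of the gas phase raises the barrier, counted from the separated molecules, by 1.8 kcal/mol. The second model of that solvent is close at hand: at B3LYP-D3(BJ)/def2-SVP, in electronic energy, the SMD (solvation model based on density) continuum model of acetonitrile in place of the gas phase raises the barrier, counted from the separated molecules, by 1.9 kcal/mol. Now you turn to another solvent. At B3LYP-D3(BJ)/def2-SVP, in electronic energy, a conductor-like polarizable continuum model of toluene in place of the gas phase moves the barrier, counted from the separated molecules, by 1.0 kcal/mol: the two values count as about the same. Its second model comes last: at B3LYP-D3(BJ)/def2-SVP, in electronic energy, the SMD (solvation model based on density) continuum model of toluene in place of the gas phase raises the barrier, counted from the separated molecules, by 1.5 kcal/mol.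

Where does the step lead? The step shows a -88.3 kcal/mol reaction energy between the minima at the two ends of the path, in electronic energy at ωB97M-V/def2-TZVP//B3LYP-D3(BJ)/def2-SVP in the gas phase. The path also carries a -84.1 kcal/mol reaction energy between the minima at the two ends of the path, in electronic energy at B3LYP-D3(BJ)/def2-SVP in the gas phase. The calculation finds a -93.6 kcal/mol reaction energy between the separate, relaxed molecules of the two sides, in electronic energy at ωB97M-V/def2-TZVP//B3LYP-D3(BJ)/def2-SVP in the gas phase. The blind forecast of -67.0 kcal/mol for the reaction energy in electronic energy between the separate, relaxed molecules of the two sides at ωB97M-V/def2-TZVP//B3LYP-D3(BJ)/def2-SVP in the gas phase came out 26.6 kcal/mol too high.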